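At the reactant end of the path, before any bond has started to change, two separate molecules are present: the azide `CC(C)(C)[N:9]=[N+:5]=[N-:3]` and the alkyne `[CH:8]#[C:6]C(F)(F)F`. The azide is a chain of three nitrogen atoms attached to a tert-butyl group. N9 carries that group through the group's central carbon, which also holds three methyl groups, and N9 is drawn with a double bond to N5. N5 bears the formal positive charge and a second double bond, to N3. The terminal atom N3 bears the formal negative charge and carries no substituent. In the alkyne, C6 and C8 are joined by a triple bond. C6 carries the trifluoromethyl group, and C8 carries one hydrogen atom, which makes this a terminal alkyne. With the reacting atoms labelled, the reaction is `CC(C)(C)[N:9]=[N+:5]=[N-:3].FC(F)(F)[C:6]#[CH:8]>>CC(C)(C)[n:9]1[n:5][n:3][cH:8][c:6]1C(F)(F)F`. The step drawn here, read from left to right, is a 1,3-dipolar cycloaddition of an azide to an alkyne.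

Reading the two sides against each other gives the bonds that change. N9-C6 forms, joining the nitrogen that bears the tert-butyl group to the carbon that bears the trifluoromethyl group. N3-C8 forms, joining the unsubstituted terminal nitrogen to the carbon that bears hydrogen. The two ends of the azide chain thus become attached to the two ends of the alkyne, and the drawn structures mark no bond as breaking. Every atom of both molecules is still present in the product, `CC(C)(C)[n:9]1[n:5][n:3][cH:8][c:6]1C(F)(F)F`. This product is a triazole, with a five-membered ring of three nitrogen atoms and two carbon atoms, and it is drawn with no formal charges. Going round the ring, the atoms run N9, N5, N3, C8, C6 and back to N9. N9-N5 and N5-N3, double bonds in the azide, and C6-C8, a triple bond in the alkyne, all remain as ring bonds and lose bond order. In the product, N9 is bonded to the tert-butyl group, N5 and C6. C6 is bonded to N9, C8 and the carbon of the trifluoromethyl group. The two substituents therefore stand on neighbouring ring atoms. C8 keeps its hydrogen and is bonded to N3 and C6, while N5 and N3 remain without substituents.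

At B3LYP-D3(BJ)/def2-SVP in the gas phase: electronic energies, counted from the complex of the two partners; a bond's progress is the share made of its change in Wiberg bond order between the path's two ends. This step's barrier is 16.6 kcal/mol and its reaction energy -69.5 kcal/mol. At the saddle point N9-C6 measures 2.22 Å (bond order 0.27) and N3-C8 measures 2.09 Å (bond order 0.34). On the mean the two forming bonds have come 23% of their way at the saddle point; the 145 steps of its class computed alike show a median of 22%, eight of ten between 21% and 24%: this step lies at the upper edge of that span, within a point of its end. Cut in two at their median reaction energy, -66.6 kcal/mol, these steps stand so: the more downhill half has its saddle points at a median of 21%, the other half at 22%: within a point of each other: in this class the two halves do not part; this step is of the more downhill half. Three classes computed alike, in the order of their median reaction energies, each with that median and with the median of how far the bonds have come at its saddle points: this step's own class, 145 steps: -66.6 kcal/mol, 22%; 415 steps of the kind a 1,3-dipolar cycloaddition of a nitrone to an alkene: -20.9 kcal/mol, 39%; 32 steps of the kind a [2+2] cycloreversion of a cyclobutanone to a ketene and an alkene: +22.7 kcal/mol, 52%. In this step's class the bonds have come within 2 points of the class's median in eight of ten or more of the steps: so much to allow for on a next step of the class.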